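The forecaster's first thought on seeing `CCC(=O)N(C)C=O` concerned how many things would have to happen at once. I keep that in mind and read the drawing myself before going on. The reaction is `C[N:4]([CH:7]=[O:9])[C:5](=O)[CH2:8]C>>[O+:9]#[C-:7].C[CH3:8].C[N:4]=[C:5]=O`.

I read off the bonds. N4 carries a methyl group, the formyl carbon C7 and the acyl carbon C5. C7 holds H7 and O9. C5 holds the methylene carbon C8. The hydrogen H7 changes partner: C7-H7 breaks and C8-H7 forms. C8-C5 breaks, and that frees ethane. N4-C7 breaks, and that frees carbon monoxide. What remains around N4 and C5 is methyl isocyanate. Three fragments out of one molecule.

Now the reasoning of the forecast. The forecaster reasoned that nothing in this arrangement is set up for the transfer. It thought the formyl hydrogen a reluctant one to give away, and it thought the methylene carbon a poor place to receive it. It expected no help from a leaving group or from stabilised charge. The forecaster argued that several strong single bonds would have to weaken jointly before the new multiple bonds of the products could pay anything back. The barrier should therefore be very high. On geometry, the forecaster reasoned that the ethyl piece would have to be largely detached for the hydrogen to reach its carbon, so that its bond to the acyl carbon should be stretched well past a normal single bond. The forecaster thought the bond from nitrogen to the formyl carbon should be the less advanced one, because carbon monoxide would earn its stability only as its own bond shortens. With the hydrogen partly across and the heavy-atom bonds partly broken, the forecaster expected a central transition state.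

Now the calculation. I start with the geometry of the saddle point. Five of the six named atoms form a ring there. The optimised structure has C8-C5 measuring 1.52 Å at the reactant end of the path, and then C8-C5 measuring 2.21 Å at the transition state. The forecast of 2.15 Å for C8-C5 is 0.06 Å shorter than the calculated value and counts as a hit.

Next bond. I find N4-C7 measuring 1.39 Å at the reactant end of the path and N4-C7 measuring 1.68 Å at the transition state. On this length, the forecast of 1.95 Å for N4-C7 is 0.27 Å longer than the calculated value.

The hydrogen next. C8-H7 at the transition state, 1.29 Å, is shorter than C7-H7, 1.48 Å. The vibration along the path has a single imaginary frequency of 1159i cm-1. In it, C8-H7 makes up 48% of the stretching of the four forming and breaking bonds in the imaginary mode, and C7-H7 makes up 46% of the stretching of the four forming and breaking bonds in the imaginary mode.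

How high is the climb? A convention comes in here: what follows is electronic energy at ωB97M-V/def2-TZVP on geometries from B3LYP-D3(BJ)/def2-SVP in the gas phase wherever nothing else is named, with each barrier counted from the minimum at the reactant end of the path. The calculation finds a barrier in electronic energy above the minimum at the reactant end of the path at ωB97M-V/def2-TZVP//B3LYP-D3(BJ)/def2-SVP in the gas phase that comes to 94.9 kcal/mol. For the height, the blind forecast of 78.0 kcal/mol for the barrier in electronic energy above the minimum at the reactant end of the path at ωB97M-V/def2-TZVP//B3LYP-D3(BJ)/def2-SVP in the gas phase lies 16.9 kcal/mol under the calculated value.

Where on the path does the saddle point sit? I need bond orders for that, and the bond orders are of Wiberg's kind, in the IAO basis and the charges are IAO charges, at B3LYP-D3(BJ)/def2-SVP. By that count, the four forming and breaking bonds have made 55% of their change in bond order on average at the transition state. The blind forecast that the transition state would be central holds: the transition state is central.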